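Three bonds have to change in `C[N+:6](C)([CH2-:5])[CH2:2][C@@H:7](C)C1CC1>>C[N:6](C)[CH3:5].C[C:7](C1CC1)=[CH2:2]`: H7-C5 forms, H7-C7 breaks and C2-N6 breaks. As drawn, from left to right, this step is an alpha',beta elimination of a free ammonium ylide over five centres, the ylide carbon taking the beta hydrogen, giving an alkene and a tertiary amine.

As a bench chemist I start by walking along the reactant, `[CH2-:5][N+:6](C)(C)[CH2:2][C@@H:7](C)C1CC1`. C5 is a methylene carbon with the formal negative charge, and it sits on N6, which carries the formal positive charge. N6 also holds two methyl groups and C2. C2 is a methylene carbon joined to C7, and C7 bears H7, a methyl group and a three-membered carbon ring. Read from C5, the five centres make a chain: C5 to N6, N6 to C2, C2 to C7, C7 to H7. H7 has to move from C7 over to C5.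

On the other side of the arrow stand two separate molecules, the amine `CN(C)C` and the alkene `[CH2:2]=[C:7](C)C1CC1`. In the alkene, C7-C2 rises to a double bond. The drawing gives the bookkeeping and leaves the timing open, and that timing is what I want from the calculation.

For the numbers below, energies are given in electronic energy at B3LYP-D3(BJ)/def2-SVP in the gas phase and a barrier is counted from the minimum at the reactant end of the path, unless something else is named. In the same way, the charges are IAO charges and the bond orders are of Wiberg's kind, in the IAO basis.

Where on the path does the transition state lie? 20% of the stretch of the path in which the bonds change lies before the transition state. Now to C2-N6 and the two bonds at H7. 20% of the way along the stretch of the path in which the bonds change, the electronic energy at B3LYP-D3(BJ)/def2-SVP in the gas phase lies 5.0 kcal/mol above the minimum at the reactant end of the path; H7-C5 measures 2.19 Å (bond order 0.08), H7-C7 measures 1.12 Å (0.85), C2-N6 measures 1.88 Å (0.58). The climb to the transition state comes out as a 5.0 kcal/mol barrier at B3LYP-D3(BJ)/def2-SVP in the gas phase, in electronic energy, above the minimum at the reactant end of the path. Next to it stands a 12.7 kcal/mol barrier at ωB97M-V/def2-TZVP//B3LYP-D3(BJ)/def2-SVP in the gas phase, in electronic energy, above the minimum at the reactant end of the path.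

How far have the bond changes come at the transition state? Judged by how far the bond changes have come at the transition state, 17% on average (under 40% early, over 60% late), the transition state is early; the per cent of the stretch says where it lies on the way, which is another measure. Which bond is in front there? C2-N6 is further along than H7-C5 at the transition state, and H7-C7 and H7-C5 are about equally far along at the transition state.

Do the three bonds change together or one after the other? Along the path C2-N6 changes before H7-C5, and along the path H7-C7 and H7-C5 change together. At what point of the stretch does each bond reach the middle of its change? C2-N6 has made half of its change by 32% of the stretch of the path in which the bonds change, H7-C5 has made half of its change by 63% of that stretch, and H7-C7 has made half of its change by 63% of that stretch. The path runs in one stage.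

Then look again at H7-C5, H7-C7 and C2-N6. 100% of the way along the stretch of the path in which the bonds change, the electronic energy at B3LYP-D3(BJ)/def2-SVP in the gas phase lies 32.9 kcal/mol below the minimum at the reactant end of the path; H7-C5 measures 1.11 Å (bond order 0.92), H7-C7 measures 2.24 Å (0.03), C2-N6 measures 2.44 Å (0.08). The point at 100% of that stretch is not the path's end: its energy stands 18.0 kcal/mol above the minimum at the product end of the path. The step as drawn has a reaction energy of -50.9 kcal/mol at B3LYP-D3(BJ)/def2-SVP in the gas phase, in electronic energy, between the minima at the two ends of the path.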